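`C[C:5]1=[C:4](c2ccncc2)[CH2:3][N:7]=[N:6][CH2:9]1>>C[C:5]([C:4](c1ccncc1)=[CH2:3])=[CH2:9].[N:7]#[N:6]`

`C[C:5]1=[C:4](F)[CH2:3][N:7]=[N:6][CH2:9]1>>C[C:5]([C:4](F)=[CH2:3])=[CH2:9].[N:7]#[N:6]`

Each of the two reactions drawn here, read from left to right, is a retro-Diels-Alder loss of dinitrogen from a 3,6-dihydropyridazine to a diene.

Both the 4-pyridyl member and the fluoro member start from the same six-membered ring, which holds two neighbouring nitrogens and four carbons. Going round it, the atoms run C3, N7, N6, C9, C5, C4. N6 and N7 share a double bond, C4 and C5 share the other ring double bond, C3 and C9 are methylene carbons, and C5 carries a methyl group. Two bonds break, C3-N7 and C9-N6, and no bond forms between atoms that were apart. C3-C4 rises to a double bond, C5-C9 rises to a double bond, and C4-C5 drops to a single bond. N6 and N7 leave the ring as dinitrogen, now triple-bonded. The one change between the two reactions is the group on C4: a pyridine ring joined through the carbon opposite its nitrogen in the 4-pyridyl member, a fluorine atom in the fluoro member. C4 is directly bonded to C3, one of the two carbons that lets go of nitrogen. Each reaction gives dinitrogen and a diene, with C3 and C9 as its methylene ends, the methyl group on C5 and the varied group on C4.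

One set of geometries, from the gas phase, serves both media; a barrier means, for both members, the height above the reactant at its lowest located minimum; which barrier is the lower is said only for gaps over 1.0 kcal/mol; the barriers are told in electronic energy, all of them at B3LYP-D3(BJ)/def2-SVP. In the gas phase one finds a barrier of 11.5 kcal/mol for the 4-pyridyl member and of 10.7 kcal/mol for the fluoro member; at 0.8 kcal/mol apart the two are too close to call. The barriers in a conductor-like polarizable continuum model of acetonitrile are 13.6 kcal/mol for the 4-pyridyl member and 12.5 kcal/mol for the fluoro member; the gap is 1.1 kcal/mol, and the lower barrier is the fluoro member's. Set against the gas phase, the conductor-like model of acetonitrile moves the 4-pyridyl member's barrier by +2.1 kcal/mol and the fluoro member's by +1.8 kcal/mol; the fluoro member's barrier less the 4-pyridyl member's makes a gap of -0.8 kcal/mol before the change and of -1.1 kcal/mol after, a move of 0.3 kcal/mol. For the 315 pairs counted in this class, which 253 reactions make up, the sizes of the moves have these medians: 1.9 kcal/mol for a barrier, 0.4 kcal/mol for a gap; for eight of ten gaps the move is 0.8 kcal/mol or less; among the 144 pairs with a called gap in the gas phase the order is the same in the conductor-like model of acetonitrile for 124, the other way round for 1 and too close to call for 19; the count holds this pair too. If a further pair of this class is in question, the gap in the conductor-like model of acetonitrile is estimated as the gap in the gas phase, plus or minus 0.8 kcal/mol in eight cases of ten; a single barrier is another matter: its median move, 1.9 kcal/mol, is at least twice the gap's, 0.4 kcal/mol; these numbers are on the change of medium alone, not on how true the continuum model is. For this pair the gap's move is 0.3 kcal/mol: within the 0.8 kcal/mol of eight in ten; too close to call in the gas phase, the pair's order is called in the conductor-like model of acetonitrile: the fluoro member has the lower barrier.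

How often such an estimate holds was counted on some computed cases of the class; for further cases it may hold less often.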